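Bonds to make in `[CH:4]#[N+:5][S-:3].C[C:8](C)=[N:7]CC#N>>C[C:8]1(C)[S:3][N:5]=[CH:4][N:7]1CC#N`: C4-N7 and S3-C8; none has to break outright.

As drawn, from left to right, this step is a 1,3-dipolar cycloaddition of a nitrile sulfide to an imine.

The nitrile sulfide `[CH:4]#[N+:5][S-:3]` is a chain of three heavy atoms: C4 carries one hydrogen and a triple bond to N5, N5 carries the formal positive charge, and S3 at the other end carries the formal negative charge. In the imine `C[C:8](C)=[N:7]CC#N`, C8 carries two methyl groups and a double bond to N7, and N7 carries a methylene group that bears a cyano group. C4 of the nitrile sulfide joins N7 of the imine, and S3 joins C8. N7-C8 drops to a single bond. C4-N5, triple on the left, is drawn double on the right. The product `C[C:8]1(C)[S:3][N:5]=[CH:4][N:7]1CC#N` is a neutral five-membered ring of one sulfur, two nitrogens and two carbons. The formal charges on N5 and S3 are gone on the product side. There, C8 has four non-hydrogen neighbours: S3, N7 and the two methyl carbons. N7 has three: C4, C8 and the methylene carbon.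

One set of geometries, optimised at B3LYP-D3(BJ)/def2-SVP, serves both levels; the energies are electronic, in the gas phase; reaction energies are differences between the separate, relaxed molecules of the two sides. This step's reaction energy is -43.4 kcal/mol at B3LYP-D3(BJ)/def2-SVP and -46.9 kcal/mol at ωB97M-V/def2-TZVP: a shift of -3.5 kcal/mol. Within the class, over 69 counted steps, shifts run from -6.8 kcal/mol to -4.4 kcal/mol in eight cases of ten, with a median of -5.4 kcal/mol; among those counted, this step lies over that span. As to a further step of the class, the estimate of the reaction energy at ωB97M-V/def2-TZVP is the value at B3LYP-D3(BJ)/def2-SVP less 5.4 kcal/mol, allowing 1.4 kcal/mol (how far the span above reaches from its median); that margin is on the change of level alone. This step by the rule: -43.4 kcal/mol less 5.4 kcal/mol comes to -48.8 kcal/mol, against -46.9 kcal/mol at ωB97M-V/def2-TZVP; the difference, 1.9 kcal/mol, is outside the margin.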